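`[H]/[N:7]=[C:1](/C)N.N[CH:4]=[O:8]`

N7-C4, C1-O8, C4-O8 and C1-N7 are the bonds to make or to change in this step: `[H]/[N:7]=[C:1](/C)N.N[CH:4]=[O:8]>>C[C:1]1(N)[O:8][CH:4](N)[NH:7]1`. In this step a carbon-nitrogen bond forms, a carbon-oxygen bond forms, a carbon-nitrogen double bond becomes a single bond and a carbon-oxygen double bond becomes a single bond; the steps of its class, steps that start from two molecules, taken from a public data set and computed anew, all share this pattern of bonds between the same elements. For the class it counts which bonds change and which of them share an atom, nothing else in the molecules; no member has more than 9 non-hydrogen atoms. One molecule is acetamidine, `[H]/[N:7]=[C:1](/C)N`. Its C1 carries a methyl group and an amino group and is double-bonded to N7, and N7 carries one hydrogen. The other molecule is formamide, `N[CH:4]=[O:8]`. Its C4 carries one hydrogen and an amino group and is double-bonded to O8. Each molecule puts one double bond into the step, and the two double bonds join end to end, with the nitrogen of acetamidine bonding to the carbon of formamide and the oxygen of formamide bonding to the carbon of acetamidine. The new bond N7-C4 forms, and the new bond C1-O8 forms in the same step. C4-O8 drops to a single bond, and C1-N7 drops to a single bond. At the saddle point the reacting atoms C1, N7, C4 and O8 form a ring of four atoms. The product, `C[C:1]1(N)[O:8][CH:4](N)[NH:7]1`, is a single molecule with a new four-membered ring, in which O8 and N7 each link C1 and C4, and C1 and C4 now each hold four single bonds. The two barriers are taken from the separated molecules; one level serves throughout, B3LYP-D3(BJ)/def2-SVP, for geometries and harmonic frequencies too; free energies are for ideal gases at 1 atm each, 298.15 K; in this class two molecules meet at the saddle point. The Gibbs free energy of activation is the electronic barrier plus the changes in zero-point energy and thermal enthalpy, plus the entropy term, which is minus the temperature times the change in entropy. In free energy the barrier of this step reads 49.9 kcal/mol, in electronic energy 35.5 kcal/mol: they differ by the correction, +14.4 kcal/mol. +13.5 kcal/mol is the entropy term by itself: where two molecules moved and turned freely, one unit does so at the saddle point, and the rest has become vibration. +14.1 kcal/mol is the median correction over 46 of the class's steps, and +12.8 kcal/mol to +15.1 kcal/mol holds four in five of them; the step told here lies inside that range. To estimate a further step of this class, add 14.1 kcal/mol to its electronic barrier and expect to be within 1.3 kcal/mol, as for at least four in five counted steps. Here: 35.5 kcal/mol plus 14.1 kcal/mol makes 49.6 kcal/mol, against 49.9 kcal/mol computed: 0.3 kcal/mol apart, inside the margin.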